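In `O=[S:3]1(=O)[CH2:9][CH:2]=[CH:1][C:10](Oc2ccccc2)=[CH:5][CH2:7]1` the reacting atoms are S3, C9 and C7: S3 carries two oxo oxygens as a sulfonyl group, and C9 and C7 are the methylene carbons bonded to it. A phenoxy group stands on C10, one carbon of the C10-C5 double bond. Along the ring, one carbon, C5, separates C10 from C7, and two carbons, C1 and C2, separate C10 from C9. The reaction as drawn is `O=[S:3]1(=O)[CH2:9][CH:2]=[CH:1][C:10](Oc2ccccc2)=[CH:5][CH2:7]1>>O=[S:3]=O.c1ccc(O/[C:10](=[CH:1]/[CH:2]=[CH2:9])[CH:5]=[CH2:7])cc1`. The step drawn here, read from left to right, is a cheletropic loss of sulfur dioxide from a 2,7-dihydrothiepine 1,1-dioxide to a hexa-1,3,5-triene whose middle double bond is cis along the chain. The left side holds one molecule, a ring of seven atoms; the right side holds two, sulfur dioxide `O=[S:3]=O` and the phenoxy-substituted triene `[CH2:9]=[CH:2]/[CH:1]=[C:10](\[CH:5]=[CH2:7])Oc1ccccc1`. Two bonds break, C9-S3 and C7-S3, and no bond forms between atoms that were unconnected on the left. S3 stands in sulfur dioxide on the right, bonded to no carbon. The six carbons form an open chain in the order C9, C2, C1, C10, C5, C7, with C9 and C7 as its two methylene ends. C9-C2 rises to a double bond, C1-C10 rises to a double bond, and C5-C7 rises to a double bond. C2-C1 drops to a single bond, and C10-C5 drops to a single bond. On the right, the phenoxy group sits on an inner carbon of the chain, at one end of the middle double bond C1-C10. The two reaction energies told here are taken between the separate, relaxed molecules of the two sides, as the product side's energy less the reactant side's; everything here is at B3LYP-D3(BJ)/def2-SVP in the gas phase, the geometries and harmonic frequencies too; throughout this class one molecule becomes two; each species counts as an ideal gas at 1 atm, 298.15 K. A correction of -18.3 kcal/mol leads from this step's reaction energy of 11.9 kcal/mol in electronic energy to -6.4 kcal/mol in free energy. By itself the entropy term is -15.4 kcal/mol: each of the two products has translation and rotation of its own, where the one reactant had a single share; beside the entropy term stands -2.9 kcal/mol of zero-point energy and thermal enthalpy. Over all 8,144 computed steps in which one molecule becomes two, whatever their class, none larger than 24 non-hydrogen atoms, around a median of -15.1 kcal/mol, four in five of the corrections lie from -17.1 kcal/mol to -13.3 kcal/mol; a step of an unknown class can go by this: take 15.1 kcal/mol off its electronic reaction energy, give or take 2.0 kcal/mol. The margin is too narrow for some kinds of splitting, though, which take off about 18 kcal/mol. In this class by itself 137 steps are counted: a median correction of -18.0 kcal/mol, with four in five from -18.7 kcal/mol to -17.6 kcal/mol; the step told here stands inside that range. The finer rule puts the reaction energy in free energy of a further step of the class at its electronic reaction energy less 18.0 kcal/mol, margin 0.7 kcal/mol, that range's farthest reach from its median; the two margins come from how far the corrections scatter; the error of the level itself is in neither. On this step, by the count of molecules alone, 11.9 kcal/mol less 15.1 kcal/mol gives -3.2 kcal/mol, 3.2 kcal/mol from the computed -6.4 kcal/mol: outside the count's margin of 2.0 kcal/mol. With the class's median instead, 11.9 kcal/mol less 18.0 kcal/mol makes -6.1 kcal/mol, 0.3 kcal/mol away from the computed -6.4 kcal/mol, inside the class's margin of 0.7 kcal/mol; of the two the class's rule lands nearer. On the same geometries the more reliable ωB97M-V/def2-TZVP gives this step an electronic reaction energy of +20.0 kcal/mol.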